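How high is the barrier for losing molecular hydrogen from `CN1CC=CC1`, and what becomes of it when the ring carries a methoxycarbonyloxy group, as in `COC(=O)OC1=CCN(C)C1`?

Start from the structures. Each reactant is a five-membered ring with a methylated nitrogen. The labelled reaction of the hydrogen member is `CN1[CH2:3][CH:7]=[CH:5][CH2:8]1>>Cn1[cH:3][cH:7][cH:5][cH:8]1.[H][H]`, and that of the methoxycarbonyloxy member is `COC(=O)O[C:5]1=[CH:7][CH2:3]N(C)[CH2:8]1>>COC(=O)O[c:5]1[cH:7][cH:3]n(C)[cH:8]1.[H][H]`. In both, H3-C3 breaks, C8-H8 breaks and H3-H8 forms. C3-C7 and C5-C8 rise to double bonds, while C7-C5 drops to a single bond.

The two members differ at one position, the group on C5: hydrogen in one, methoxycarbonyloxy in the other. C5 forms and breaks no bond as drawn, yet two of its ring bonds, C7-C5 and C5-C8, change order. It stands next to C8, which gives up H8, and C7 lies between it and C3, which gives up H3.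

Two questions are open. How far does the group move the barrier? And does C8-H8, the breaking bond beside the substituted carbon, keep pace with H3-C3 at the transition state?

What follows is electronic energy at ωB97M-V/def2-TZVP on geometries from B3LYP-D3(BJ)/def2-SVP in the gas phase wherever nothing else is named, with each barrier counted from the reactant at its lowest located minimum. On the barrier itself, from the hydrogen member to the methoxycarbonyloxy member the barrier in electronic energy above the reactant at its lowest located minimum at ωB97M-V/def2-TZVP//B3LYP-D3(BJ)/def2-SVP in the gas phase goes up by 2.7 kcal/mol, from 47.4 kcal/mol to 50.1 kcal/mol.

The transition states come next, and with them the progress of each bond; the bond orders are of Wiberg's kind, in the IAO basis, at B3LYP-D3(BJ)/def2-SVP. The bond to ask about is C8-H8, beside its partner H3-C3. Which of the two has come further in the methoxycarbonyloxy member? In the calculation, at the transition state of the methoxycarbonyloxy member, C8-H8 and H3-C3 are about equally far along. And in the hydrogen member? At the transition state of the hydrogen member, C8-H8 and H3-C3 are about equally far along.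

How do the members compare once H3-H8 and the evenness of the change are brought in? The two members are about the same in the mean share of their change in bond order that the three forming and breaking bonds have made, the share of its change in bond order that H3-H8 has made, the share of its change in bond order that H3-C3 has made, the share of its change in bond order that C8-H8 has made and the synchronicity, all at the transition state. Where on the path does the saddle point lie? The transition state is central in both members.

The step ends in a ring with two double bonds and a free molecule of hydrogen. What energy separates that end from the start? The reaction energy in electronic energy between the separate, relaxed molecules of the two sides at ωB97M-V/def2-TZVP//B3LYP-D3(BJ)/def2-SVP in the gas phase for the methoxycarbonyloxy member, 8.3 kcal/mol, is higher than that for the hydrogen member, 5.3 kcal/mol.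

Read at the level of the geometries alone, the barrier in electronic energy above the reactant at its lowest located minimum at B3LYP-D3(BJ)/def2-SVP in the gas phase for the methoxycarbonyloxy member, 47.5 kcal/mol, is higher than that for the hydrogen member, 45.2 kcal/mol.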